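`C[Si](C)(C)C[N:8]=[N+:6]=[N-:7].CO[CH:2]=[CH2:4]`

Two bonds have to be made, N8-C4 and N7-C2, and the reaction as drawn is this: `C[Si](C)(C)C[N:8]=[N+:6]=[N-:7].CO[CH:2]=[CH2:4]>>CO[C@@H:2]1[N:7]=[N:6][N:8](C[Si](C)(C)C)[CH2:4]1`. No bond is drawn as breaking outright, and every atom of the two reactants stays in the product. C4-C2 drops to a single bond. N8-N6 drops to a single bond. The step drawn here, read from left to right, is a 1,3-dipolar cycloaddition of an azide to an alkene.

I start with the azide, `C[Si](C)(C)C[N:8]=[N+:6]=[N-:7]`. N8 carries the methylene group that holds the trimethylsilyl group. N8 is joined to N6, and N6 is joined to N7. N6 bears the formal plus charge and N7 the formal minus charge. Now the alkene, `CO[CH:2]=[CH2:4]`. C2 carries the methoxy group. C4 is the bare methylene end. C2 and C4 share the double bond. The two ends differ, so the pairing matters to me: N7 goes to C2, and N8 goes to C4.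

The drawn product holds a ring of five atoms: N8, N6, N7, C2 and C4. The new ring closes through N8-C4 and N7-C2. C2 keeps its methoxy group there. N8 keeps its silylated methylene group. The formal charges on N6 and N7 are gone. I commit to this reading. That settles the drawing.

Now I need a yardstick for the path. Energies are given in electronic energy at B3LYP-D3(BJ)/def2-SVP in the gas phase and a barrier is counted from the complex of the two partners, unless something else is named. The charges are IAO charges and the bond orders are of Wiberg's kind, in the IAO basis.

I watch N8 against C4 and N7 against C2. 23% of the way along the stretch of the path in which the bonds change, the electronic energy at B3LYP-D3(BJ)/def2-SVP in the gas phase lies 16.9 kcal/mol above the complex of the two partners; N8-C4 measures 2.30 Å (bond order 0.16), N7-C2 measures 2.39 Å (0.15).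

Where does the transition state lie? 43% of the stretch of the path in which the bonds change lies before the transition state.

How high is the barrier? The climb comes out as a 20.5 kcal/mol barrier in electronic energy above the complex of the two partners at B3LYP-D3(BJ)/def2-SVP in the gas phase. Beside it stands a 25.2 kcal/mol barrier in electronic energy above the complex of the two partners at ωB97M-V/def2-TZVP//B3LYP-D3(BJ)/def2-SVP in the gas phase.

How far have the two forming bonds come at the transition state? At the transition state the two forming bonds stand, on average, at 36% of their change in bond order; under 40% counts as early and over 60% as late, so it is early; the per cent of the stretch measures something else, the place on the way. Along the path the bonds change in one stage.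

Next I return to N8-C4 and N7-C2. 49% of the way along the stretch of the path in which the bonds change, the electronic energy at B3LYP-D3(BJ)/def2-SVP in the gas phase lies 19.9 kcal/mol above the complex of the two partners; N8-C4 measures 2.04 Å (bond order 0.45), N7-C2 measures 2.12 Å (0.42).

From the point at 49% of that stretch the energy has 41.8 kcal/mol yet to fall to the minimum at the product end of the path. The calculation gives a -21.9 kcal/mol reaction energy in electronic energy between the minima at the two ends of the path at B3LYP-D3(BJ)/def2-SVP in the gas phase.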